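What happens in the step `C[CH:1]([OH:9])[CH2:2][O:7]O>>C[CH:1]([O:7]O)[CH2:2][OH:9]`, what is its barrier in two kinds of calculation, and what should I allow for on a next step like it?

The steps of one class all share one pattern of changing bonds between the same elements; in this step two carbon-oxygen bonds form and two carbon-oxygen bonds break; the members are steps that start from one molecule, taken from two public data sets and computed anew.

For the class it counts which bonds change and which of them share an atom, nothing else in the molecule; no member has more than 9 non-hydrogen atoms.

Start with the groups on the two reacting carbons. C1 carries a methyl group, one hydrogen and the hydroxyl oxygen O9. Its neighbour C2 is a methylene carbon with two hydrogens, and it carries O7, the inner oxygen of a hydroperoxy group, whose outer oxygen bears a hydrogen. The reactant is an open chain of three carbons, with a secondary alcohol on the middle carbon and a primary hydroperoxide at the end. Both reacting carbons are saturated, the molecule is neutral, and as drawn it holds neither a double bond nor a ring. At C1, C1-O9 breaks and C1-O7 forms. At C2, C2-O7 breaks and C2-O9 forms. At the saddle point, C1, C2, O7 and O9 form a ring of four atoms. In the product, C1 bears the hydroperoxy group through O7, and C2 bears the hydroxyl group through O9, which makes the product a primary alcohol with a secondary hydroperoxide.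

Counted from the minimum at the reactant end of the path: electronic energies, gas phase, geometries from B3LYP-D3(BJ)/def2-SVP throughout.

This step's barrier is 89.3 kcal/mol at M06-2X/def2-TZVP and 83.4 kcal/mol at ωB97M-V/def2-TZVP: it moves by -5.9 kcal/mol.

Its class, 127 steps computed alike, has a median of -5.4 kcal/mol for that change, with eight of ten from -6.3 kcal/mol to -3.8 kcal/mol: this step lies inside that span.

What carries over to a next step computed alike is the barrier at M06-2X/def2-TZVP plus the class's median, with an allowance of 1.6 kcal/mol, as an estimate of the barrier at ωB97M-V/def2-TZVP: the sum lay that near in eight of ten or more of the steps counted.

Taken as it is, this step's barrier at M06-2X/def2-TZVP misses the one at ωB97M-V/def2-TZVP by 5.9 kcal/mol; the sum with the median, 83.9 kcal/mol, is 0.5 kcal/mol off, within the allowance.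

The 127 steps counted include this step.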